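Two bonds have to be made in `CCC(=O)/[C:3](C)=[S+:6]/[O-:5].FC(F)(F)[C:4]#[C:1]C(F)(F)F>>CCC(=O)[C@:3]1(C)[S:6][O:5][C:1](C(F)(F)F)=[C:4]1C(F)(F)F`: C3-C4 and O5-C1. As drawn, from left to right, this step is a 1,3-dipolar cycloaddition of a sulfine (a thiocarbonyl oxide) to an alkyne. This sulfine has two forms, and this step starts from the one with the larger group on carbon across from the oxygen; its barrier and reaction energy count from that form alone. Here partner A is `CCC(=O)/[C:3](C)=[S+:6]/[O-:5]`, which bears C3, O5 and S6, and partner B is `FC(F)(F)[C:4]#[C:1]C(F)(F)F`, which bears C1 and C4.

Let us read the board slowly. C3 carries a methyl group and a propanoyl group, and the double bond C3-S6 drops to a single bond in the product, where C3 is a ring carbon and a stereocentre. C1 and C4 each carry a trifluoromethyl group, and the triple bond C4-C1 ends as a double bond. Swapping C1 and C4 gives the same alkyne, so the drawing shows one way for the ends to pair up. As drawn, S6 bears a formal positive charge and O5 a formal negative charge, and both are neutral in the product. S6 and O5 stay joined, so the new ring has five atoms: C3, S6, O5, C1 and C4.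

So what do we ask? How close are the reacting atoms at the saddle point, how far has each new bond come, and is there an intermediate on the way?

The optimised saddle point has lengths of 2.41 Å for C3-C4 and 1.97 Å for O5-C1 at the transition state. Against that stand C3-C4 at 1.53 Å at the product end of the path and O5-C1 at 1.34 Å. The non-reacting carbonyl group on C3 is s-cis at the saddle point, with its oxygen on the same side of its bond to C3 as the double bond C3-S6.

Now for how far the bonding has come. For the bookkeeping, charges are IAO charges and bond orders are Wiberg bond orders in the IAO basis, at B3LYP-D3(BJ)/def2-SVP. The bond order of C3-C4 at the transition state, 0.25, is smaller than that of O5-C1, 0.37. C3-C4 has made 26% of its change in bond order at the transition state, and O5-C1 has made 32% of its change in bond order. On average the two forming bonds stand at 29% of their change in bond order, and this is an early transition state. In the old framework we find a C3-S6 bond order of 1.35 at the transition state, a C4-C1 bond order of 2.39 and an S6-O5 bond order of 1.15. And the intermediate? The path runs in one stage.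

Does charge move between the partners on the way up, and in which direction? Partner A has given up 0.11 e of charge at the transition state, and partner B has taken up 0.11 e of charge at the transition state. Turning to the frontier orbitals, the gap from the HOMO of partner A to the LUMO of partner B at B3LYP-D3(BJ)/def2-SVP, 5.8 eV, is smaller than the gap from the HOMO of partner B to the LUMO of partner A at B3LYP-D3(BJ)/def2-SVP, 6.5 eV.

What does the deformation cost each partner, and what comes back when they meet? We now need energies, and unless something else is named, an energy here is a free energy (harmonic, 1 M) at ωB97M-V/def2-TZVP on geometries from B3LYP-D3(BJ)/def2-SVP in the gas phase and a barrier is counted from the separated molecules. The electronic distortion energy of partner A at B3LYP-D3(BJ)/def2-SVP in the gas phase, 13.4 kcal/mol, and that of partner B, 13.7 kcal/mol, are about the same. Set against that stands an electronic interaction energy of -19.8 kcal/mol between the two distorted partners at the transition state at B3LYP-D3(BJ)/def2-SVP in the gas phase.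

How high is the step, then? The calculation gives a barrier of 31.4 kcal/mol at ωB97M-V/def2-TZVP//B3LYP-D3(BJ)/def2-SVP in the gas phase, in free energy (harmonic, 1 M), above the separated molecules. And where does it end? The step finishes with a reaction energy of -40.3 kcal/mol at ωB97M-V/def2-TZVP//B3LYP-D3(BJ)/def2-SVP in the gas phase, in free energy (harmonic, 1 M), between the separate, relaxed molecules of the two sides.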